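Two reactions to keep side by side, the phenoxy member first: `C[C:2](=[S:3])[O:4][c:1]1ccccc1Oc1ccccc1>>C[C:2]([S:3][c:1]1ccccc1Oc1ccccc1)=[O:4]`, then the 3-furyl member: `C[C:2](=[S:3])[O:4][c:1]1ccccc1-c1ccoc1>>C[C:2]([S:3][c:1]1ccccc1-c1ccoc1)=[O:4]`. The two reactions shown share their class: either one, taken from left to right as drawn, is a 1,3 shift of an aryl group from oxygen to sulfur in O-aryl thiono compounds.

One group is swapped between the two drawings, and that is the whole change: the phenoxy member carries a phenoxy group where the 3-furyl member carries a 3-furyl group. Note to self: the atom labels are the same in both members, and the bond changes are the same too, so they get told once here. On the left-hand side of each reaction stands a thiono compound: C2 carries a methyl group, a double bond to S3 and a single bond to O4, and O4 is bonded to the substituted benzene ring at C1. On the right-hand side the ring is bonded through C1 to S3, and C2 has its double bond to O4. New on the right-hand side: C1-S3 forms. Gone from the right-hand side: C1-O4 breaks. O4-C2 rises to a double bond, and C2-S3 drops to a single bond.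

Now the swapped group. In both members, on both sides, it sits on the ring carbon next to C1, so it is next to an atom whose bonds change. In the phenoxy member an oxygen links that ring carbon to a phenyl ring. In the 3-furyl member a carbon of the furan ring is bonded directly to that ring carbon. The furan ring has five atoms, one of them oxygen, and the linking carbon is one of the four ring carbons, with carbon neighbours on both sides.

The structures of reactants and products were optimised once, at B3LYP-D3(BJ)/def2-SVP, and both levels use them; which member has the lower, that is the more negative, reaction energy is said only for differences above 1.0 kcal/mol; the four reaction energies are electronic energies, computed for the gas phase; for both members the reaction energy is taken between the reactant and the product, each at its lowest located minimum, right-hand side less left-hand side. At B3LYP-D3(BJ)/def2-SVP the phenoxy member shows a reaction energy of -11.9 kcal/mol, the 3-furyl member one of -9.7 kcal/mol; the phenoxy member's reaction energy is the lower of the two, by 2.2 kcal/mol. The phenoxy member has a reaction energy of -14.4 kcal/mol at B3LYP-D3(BJ)/def2-TZVP, the 3-furyl member one of -12.1 kcal/mol; the two differ by 2.3 kcal/mol, with the phenoxy member the lower. Run the 3-furyl member's reaction forwards and the phenoxy member's backwards, on paper: the energy of that exchange is the 3-furyl member's reaction energy less the phenoxy member's. The shifts from B3LYP-D3(BJ)/def2-SVP to B3LYP-D3(BJ)/def2-TZVP are -2.5 kcal/mol (the phenoxy member) and -2.4 kcal/mol (the 3-furyl member); the difference between the two changes by 0.1 kcal/mol, from +2.2 kcal/mol to +2.3 kcal/mol. The count for this class covers 160 pairs built from 145 reactions: signs aside, the median is 2.4 kcal/mol for a reaction energy's shift and 0.1 kcal/mol for a difference's change, and 0.4 kcal/mol bounds the change in eight pairs out of ten; for the 60 pairs that can be ranked at B3LYP-D3(BJ)/def2-SVP, the ranking at B3LYP-D3(BJ)/def2-TZVP is the same in 51, reversed in none and too close to call in 9; this pair was itself counted for the class. If a pair is a new one of this class, estimate the difference at B3LYP-D3(BJ)/def2-TZVP by the one at B3LYP-D3(BJ)/def2-SVP; eight times out of ten the two lie within 0.4 kcal/mol; of the 60 ranked pairs the ranking survives in 51; a difference changes by 0.1 kcal/mol in the median, a reaction energy on its own shifts by 2.4 kcal/mol: at least twice as much; the accuracy of either level is not what these counts test. This pair's own difference changes by 0.1 kcal/mol between the two settings, within the rule's 0.4 kcal/mol; the ranking is the same both times: the phenoxy member lies lower at B3LYP-D3(BJ)/def2-SVP and at B3LYP-D3(BJ)/def2-TZVP.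

How often such an estimate holds was counted on some computed cases of the class; for further cases it may hold less often.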